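`C/[C:8]([OH:7])=[CH:1]/[CH:5]=O`

C8 carries a methyl group and a hydroxyl group, whose oxygen is O7, and it is joined by a double bond to C1. C1 carries one hydrogen and stands next to C5, the carbon of an aldehyde group. Between the hydroxyl oxygen and the aldehyde carbon stand C8 and C1. The reaction as drawn is `C/[C:8]([OH:7])=[CH:1]/[CH:5]=O>>C[C:8]#[CH:1].O=[CH:5][OH:7]`. One molecule goes to two: a hydrocarbon with a triple bond between C8 and C1, and an acid in which C5 holds both its own oxygen and O7. Read off the drawing, C5-O7 is the new bond, while C5-C1 and C8-O7 are the two that break. C5 thus trades its bond to C1 for one to O7, and C8 gives up its oxygen. The hydrogen on O7, the hydrogen on C5 and the hydrogen on C1 each stay where they are drawn. The four atoms C8, C1, C5 and O7 are the reacting atoms, and at the transition state they form a ring of four atoms. For what comes next, barriers are counted from the minimum at the reactant end of the path; unless something else is named they are given in electronic energy, in the gas phase, at B3LYP-D3(BJ)/def2-SVP. For the progress of each bond, the bond orders are of Wiberg's kind, in the IAO basis. C5 and O7 are the pair to look at on the climb. In the calculation, 25% into the stretch of the path in which the bonds change, the electronic energy at B3LYP-D3(BJ)/def2-SVP in the gas phase stands at 27.1 kcal/mol above the minimum at the reactant end of the path; C5-O7 is 2.60 Å long (bond order 0.01), C5-C1 is 1.50 Å long (0.99), C8-O7 is 1.37 Å long (1.04). Where does the transition state lie on this path? The transition state lies at 79% of the stretch of the path in which the bonds change, and judged by how far the bond changes have come, the transition state is late. How high is it? The calculation gives a barrier of 95.8 kcal/mol in electronic energy above the minimum at the reactant end of the path at B3LYP-D3(BJ)/def2-SVP in the gas phase. Beside it stands a barrier of 91.9 kcal/mol in electronic energy above the minimum at the reactant end of the path at ωB97M-V/def2-TZVP//B3LYP-D3(BJ)/def2-SVP in the gas phase. Do the bonds change together or one after the other? Along the path the bonds change in one stage. At which point of the stretch does each of the three bonds reach its midpoint? C8-O7 is half changed at 70% of the stretch of the path in which the bonds change, C5-O7 is half changed at 74% of that stretch, and C5-C1 is half changed at 78% of that stretch. Of the two bonds that break, which has come further at the transition state, C8-O7 or C5-C1? At the transition state, C8-O7 is further along than C5-C1. At the other end of the stretch, C5-O7 is the bond to look at, with C5-C1 and C8-O7 beside it. 99% into the stretch of the path in which the bonds change, the electronic energy at B3LYP-D3(BJ)/def2-SVP in the gas phase stands at 66.7 kcal/mol above the minimum at the reactant end of the path; C5-O7 is 1.37 Å long (bond order 1.02), C5-C1 is 2.18 Å long (0.11), C8-O7 is 2.36 Å long (0.01). The point at 99% of that stretch is not the path's end: its energy stands 25.6 kcal/mol above the minimum at the product end of the path. The step has a reaction energy of 41.1 kcal/mol in electronic energy between the minima at the two ends of the path at B3LYP-D3(BJ)/def2-SVP in the gas phase.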